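Let us put the triene on the board: `CCC/[CH:6]=[CH:9]/[CH:5]=[CH:2]\[CH:3]=[CH2:1]`. We read it from the right-hand end. C1 is a terminal methylene carbon, doubly bonded to C3. C3 is singly bonded to C2, C2 is doubly bonded to C5, C5 is singly bonded to C9, and C9 is doubly bonded to C6. On C6 sits a propyl chain; C1 carries nothing but its hydrogens. The two ends of the conjugated chain are therefore differently dressed, one bare and one alkylated.

Now the product, `CCC[C@H:6]1[CH2:1][CH:3]=[CH:2][CH:5]=[CH:9]1`. It is a six-membered ring with two double bonds, and the propyl group hangs on a saturated ring carbon.

We go through the bonds one by one. C1-C6 forms, and it is the only new bond. C1-C3 drops to a single bond. C2-C5 drops to a single bond, and C9-C6 drops to a single bond as well. C3-C2 rises to a double bond, and C5-C9 rises to a double bond. Six bonds are involved, running around the ring that closes.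

What do we want to know? How high is the barrier? Where on the path does the transition state lie? How far apart are C1 and C6 at different places along the way, and how much bonding is there between them?

Two conventions go on the board, so that every number means one thing. For the energies, the level is B3LYP-D3(BJ)/def2-SVP in the gas phase and the energies are given in electronic energy, unless something else is named; a barrier is counted from the minimum at the reactant end of the path. For the bonding, by bond order is meant the Wiberg bond order in the IAO basis.

We walk from the reactant end and keep our eyes on the two chain termini, C1 and C6. On the way up, 23% into the stretch of the path in which the bonds change, the electronic energy at B3LYP-D3(BJ)/def2-SVP in the gas phase stands at 15.1 kcal/mol above the minimum at the reactant end of the path; C1-C6 is 2.53 Å long (bond order 0.15).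

The next thing to ask about is the top. In the calculation, the transition state comes at 46% of the stretch of the path in which the bonds change. Its character is also settled: judged by how far the bond changes have come, the transition state is central. For the new bond itself, C1-C6 is half changed at 52% of the stretch of the path in which the bonds change.

How high is that top? The path's own profile has a 19.7 kcal/mol barrier in electronic energy above the minimum at the reactant end of the path at B3LYP-D3(BJ)/def2-SVP in the gas phase. A single-point energy on the same geometries yields a 23.0 kcal/mol barrier in electronic energy above the minimum at the reactant end of the path at ωB97M-V/def2-TZVP//B3LYP-D3(BJ)/def2-SVP in the gas phase.

Are there any resting places on the way across? As for the shape of the profile, the path runs in one stage.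

We now go over to the product side and look again at the same pair of atoms, and at where the energy stands relative to our starting minimum. Close to the end, 95% into the stretch of the path in which the bonds change, the electronic energy at B3LYP-D3(BJ)/def2-SVP in the gas phase stands at 4.3 kcal/mol below the minimum at the reactant end of the path; C1-C6 is 1.73 Å long (bond order 0.93).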